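Note to self on this step, read from the structures: `C/[N:6]=[N+:5](\C)[N-:2]C(=O)C(F)(F)F.C[C:7](C)=[CH2:9]>>C[N:6]1[N:5](C)[N:2](C(=O)C(F)(F)F)[C:7](C)(C)[CH2:9]1`.

The forecaster reasoned straight away that the two end nitrogens should behave differently toward the alkene. It reasoned that the trifluoroacetyl group on N2 should spread the negative charge into its carbonyl and, probably mistakenly, that this would leave N2 the less electron-rich and more electrophilic end, a role that more likely belongs to N6. From that probably mistaken premise, the forecaster expected N6 to be the more nucleophilic end.

As drawn, from left to right, this step is a 1,3-dipolar cycloaddition of an azimine to an alkene.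

Partner A is `C/[N:6]=[N+:5](\C)[N-:2]C(=O)C(F)(F)F`, which bears N2, N5 and N6, and partner B is `[CH2:9]=[C:7](C)C`, which bears C7 and C9. Reading the drawing: N6 carries a methyl group and is double bonded to N5, N5 carries another methyl group and the formal plus charge, and N2 carries the formal minus charge and the trifluoroacetyl group. On the alkene, C7 bears two methyl groups and C9 is the methylene end. Two bonds form, N6-C9 and N2-C7, and the drawn product has a five-membered ring of N6, N5, N2, C7 and C9. N6-N5 drops to a single bond and C9-C7 drops to a single bond.

Back to the forecast. The forecaster expected the alkene to have its larger frontier density on C9. The forecaster concluded that N6 would reach for C9, and that this new bond would be the shorter of the two at the transition state. N2-C7 was expected to stay long, with a quaternary carbon to be made at C7 against two methyl groups. For the barrier, the forecaster reasoned that uniting two molecules should carry a large entropic penalty in the free energy, and that the methyl groups on C7 should add to it. The forecaster judged that the transition state would be central, midway between reactants and product.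

Now to the computed structures. The path has a single stage, and its saddle point has a single imaginary frequency of 397i cm-1. Start with the methylene end: the optimised structure has an N6-C9 distance of 1.99 Å at the transition state. The forecast of 2.10 Å for N6-C9 was 0.11 Å too long, which counts as a hit. Once the ring exists, the same bond sits at an N6-C9 distance of 1.46 Å at the product end of the path. At the N2 end the calculation has an N2-C7 distance of 2.35 Å at the transition state. The forecast of 2.45 Å for N2-C7 was 0.10 Å too long, which counts as a hit. In the ring this bond settles at an N2-C7 distance of 1.50 Å at the product end of the path.

Motion along the saddle point's reaction coordinate is the next thing to look at. N6-C9 makes up 65% of the stretching of the two forming bonds in the imaginary mode, and N2-C7 makes up 35% of the stretching of the two forming bonds in the imaginary mode.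

Charges are IAO charges and bond orders are Wiberg bond orders in the IAO basis, at B3LYP-D3(BJ)/def2-SVP. At the saddle point the two new bonds stand at N6-C9 with a bond order of 0.47 at the transition state and N2-C7 with a bond order of 0.27. Among the bonds already present, the calculation has N6-N5 with a bond order of 1.30, C9-C7 with a bond order of 1.43 and N5-N2 with a bond order of 1.16. N6-C9 has made 47% of its change in bond order, and N2-C7 has made 29% of its change in bond order. The two forming bonds have made 38% of their change in bond order on average. The blind forecast that the transition state would be central does not hold: this is an early transition state.

What passes between the two molecules on the way there? Partner B has given up 0.16 e of charge at the transition state, and partner A has taken up 0.16 e of charge at the transition state.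

Energies come in now. What follows is free energy (harmonic, 1 atm) at M06-2X/def2-TZVP on geometries from B3LYP-D3(BJ)/def2-SVP in the gas phase wherever nothing else is named, with each barrier counted from the separated molecules. The frontier orbitals that face each other are the HOMO of partner B at -6.7 eV at B3LYP-D3(BJ)/def2-SVP and the LUMO of partner A at -2.3 eV at B3LYP-D3(BJ)/def2-SVP. The gap from the HOMO of partner B to the LUMO of partner A at B3LYP-D3(BJ)/def2-SVP, 4.4 eV, is smaller than the gap from the HOMO of partner A to the LUMO of partner B at B3LYP-D3(BJ)/def2-SVP, 7.5 eV.

Next, what it takes to bring the two molecules into their saddle-point shapes: the electronic distortion energy of partner B at B3LYP-D3(BJ)/def2-SVP in the gas phase, 11.1 kcal/mol, is smaller than that of partner A, 15.5 kcal/mol. Against that stands an electronic interaction energy of -19.5 kcal/mol between the two distorted partners at the transition state at B3LYP-D3(BJ)/def2-SVP in the gas phase. The purely electronic profile has a barrier of 7.0 kcal/mol in electronic energy above the separated molecules at B3LYP-D3(BJ)/def2-SVP in the gas phase.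

Next, the medium. Going from the gas phase to the SMD (solvation model based on density) continuum model of acetonitrile at B3LYP-D3(BJ)/def2-SVP, in electronic energy, raises the barrier, counted from the separated molecules, by 3.0 kcal/mol. Going from the gas phase to the SMD (solvation model based on density) continuum model of toluene at B3LYP-D3(BJ)/def2-SVP, in electronic energy, moves the barrier, counted from the separated molecules, by 0.7 kcal/mol, which counts as about the same.

Across the whole step the calculation has a reaction energy in free energy (harmonic, 1 atm) between the separate, relaxed molecules of the two sides at M06-2X/def2-TZVP//B3LYP-D3(BJ)/def2-SVP in the gas phase that comes to -25.0 kcal/mol.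

Last comes the free-energy climb, level by level. The barrier in free energy (harmonic, 1 atm) above the separated molecules in the gas phase, always with the saddle point and the minima on both sides as optimised at B3LYP-D3(BJ)/def2-SVP, comes to 22.1 kcal/mol at B3LYP-D3(BJ)/def2-SVP, 21.7 kcal/mol at B3LYP-D3(BJ)/6-31G(d), 21.7 kcal/mol at PBE0-D3(BJ)/def2-SVP, 31.3 kcal/mol at ωB97X-D/def2-TZVP and 30.6 kcal/mol at M06-2X/def2-TZVP. The blind forecast of 27.0 kcal/mol for the barrier in free energy (harmonic, 1 atm) above the separated molecules at M06-2X/def2-TZVP//B3LYP-D3(BJ)/def2-SVP in the gas phase was 3.6 kcal/mol too low.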